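Which of the two new ring bonds in this reaction gets under way first? The step as drawn is `Cl[C:2]#[N+:3][N-:4]c1ccccc1.CN(C)[C:8]#[N:7]>>CN(C)[c:8]1[n:4](-c2ccccc2)[n:3][c:2](Cl)[n:7]1`. The step drawn here, read from left to right, is a 1,3-dipolar cycloaddition of a nitrile imine to a nitrile. Partner A is `Cl[C:2]#[N+:3][N-:4]c1ccccc1`, which bears C2, N3 and N4, and partner B is `CN(C)[C:8]#[N:7]`, which bears N7 and C8. In partner A, C2 carries the chlorine atom and N4 carries the phenyl ring, with N3 between them; N3 bears the positive formal charge and N4 the negative one. In partner B, C8 carries the dimethylamino group and is joined to N7. C2 and N3 are drawn with a triple bond between them, and so are C8 and N7. Two bonds form, C2-N7 and N4-C8, and the atoms C2, N3, N4, C8 and N7 then make up a five-membered ring. Each new bond joins an end of partner A to an end of partner B. Which partner gives electrons, and what does it cost to bring the two into position?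

At the transition state the reacting atoms form a ring of five atoms. The optimised structure has lengths of 2.00 Å for C2-N7 and 2.69 Å for N4-C8 at the transition state. The path ends with a C2-N7 distance of 1.35 Å at the product end of the path and an N4-C8 distance of 1.38 Å. By bond order is meant the Wiberg bond order in the IAO basis, by charge the IAO charge, at B3LYP-D3(BJ)/def2-SVP. How far has each bond come? The two forming bonds stand at a bond order of 0.33 for C2-N7 at the transition state and a bond order of 0.08 for N4-C8. The bonds inside the partners stand at a bond order of 1.95 for C2-N3, a bond order of 1.36 for N3-N4 and a bond order of 2.53 for N7-C8. Measured over the whole path, C2-N7 has made 26% of its change in bond order, and N4-C8 has made 7% of its change in bond order. Along the path N4-C8 lags behind C2-N7. Where does this point lie between the two ends of the path? On average the two forming bonds stand at 16% of their change in bond order at the transition state, and the saddle point is early. Is there an intermediate between the two bond formations? The path runs in two stages through a single transition state, with no minimum between them.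

Now the electrons. Two pairings of frontier orbitals are open, and the gap from the HOMO of partner B to the LUMO of partner A at B3LYP-D3(BJ)/def2-SVP, 4.2 eV, is smaller than the gap from the HOMO of partner A to the LUMO of partner B at B3LYP-D3(BJ)/def2-SVP, 7.1 eV. As for the flow of charge, partner B has given up 0.17 e of charge at the transition state, and partner A has taken up 0.17 e of charge at the transition state.

What does the change of shape cost? Energies are given in electronic energy at ωB97M-V/def2-TZVP//B3LYP-D3(BJ)/def2-SVP in the gas phase, unless something else is named, and a barrier is counted from the separated molecules. Partner A needs 12.4 kcal/mol of electronic energy to distort partner A into its transition-state shape at B3LYP-D3(BJ)/def2-SVP in the gas phase. Partner B needs 1.3 kcal/mol of electronic energy to distort partner B into its transition-state shape at B3LYP-D3(BJ)/def2-SVP in the gas phase. Set against these costs is an electronic interaction energy of -13.1 kcal/mol between the two distorted partners at the transition state at B3LYP-D3(BJ)/def2-SVP in the gas phase. How high is the climb? The calculation gives a 3.8 kcal/mol barrier in electronic energy above the separated molecules at ωB97M-V/def2-TZVP//B3LYP-D3(BJ)/def2-SVP in the gas phase. Where does the step end? It closes with a reaction energy in electronic energy between the separate, relaxed molecules of the two sides at ωB97M-V/def2-TZVP//B3LYP-D3(BJ)/def2-SVP in the gas phase that comes to -92.6 kcal/mol.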